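`N#CC[C:4]#[N+:1][S-:9].COC[C:2](c1ncco1)=[O:3]`

In both reactions the ketone is the same, `COC[C:2](c1ncco1)=[O:3]`: C2 is the carbonyl carbon, O3 is its oxygen, and C2 bears an oxazole ring and a methoxymethyl group. The partner is built the same way in both as well: C4 is triply bonded to N1, which carries a formal positive charge, and N1 is bonded to S9, which carries a formal negative charge. The reaction as drawn for one of the pair is `N#CC[C:4]#[N+:1][S-:9].COC[C:2](c1ncco1)=[O:3]>>COC[C@:2]1(c2ncco2)[S:9][N:1]=[C:4](CC#N)[O:3]1`. C4-O3 forms and S9-C2 forms in the same step, while C4-N1 drops to a double bond and O3-C2 drops to a single bond. The product holds a five-membered ring, and the oxazole ring and the methoxymethyl group stay untouched.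

What differs is the group on C4. In the reaction drawn above it is cyanomethyl, a methylene carbon that carries a cyano group; in the other reaction it is methyl, and the partner is `C[C:4]#[N+:1][S-:9]`. C4 is one end of the new C4-O3 bond. The varied group is attached directly to this reacting atom. How high is the barrier in each member? What charge sits on the reacting atoms at each transition state? Where does each step end?

As a convention for what comes, unless something else is named, an energy here is an electronic energy at ωB97M-V/def2-TZVP on geometries from B3LYP-D3(BJ)/def2-SVP in the gas phase, and a barrier is counted from the separated molecules. In the calculation, going from the cyanomethyl member to the methyl member raises the barrier in electronic energy above the separated molecules at ωB97M-V/def2-TZVP//B3LYP-D3(BJ)/def2-SVP in the gas phase by 1.1 kcal/mol, from 0.5 kcal/mol to 1.6 kcal/mol. Placed beside it, the barrier in electronic energy above the separated molecules at B3LYP-D3(BJ)/def2-SVP in the gas phase for the methyl member, -1.7 kcal/mol, is higher than that for the cyanomethyl member, -2.8 kcal/mol.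

Now the transition states of the two members. Charges are IAO charges and bond orders are Wiberg bond orders in the IAO basis, at B3LYP-D3(BJ)/def2-SVP. Computed for the pair, the transition state is early in both members. For the two forming bonds and their atoms, the two members are about the same in the mean share of their change in bond order that the two forming bonds have made, the charge on O3, the charge on C2 and the synchronicity, all at the transition state.

The atom that bears the varied group comes next. The cyanomethyl member has 0.26 e on C4 at the transition state of the cyanomethyl member, and the methyl member has 0.28 e on C4 at the transition state of the methyl member.

Each step ends in its ring product, and for this end point the reaction energy in electronic energy between the separate, relaxed molecules of the two sides at ωB97M-V/def2-TZVP//B3LYP-D3(BJ)/def2-SVP in the gas phase for the methyl member, -39.1 kcal/mol, is higher than that for the cyanomethyl member, -45.9 kcal/mol.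

Back at the transition state, one reacting atom of the partner is still open: S9, the sulfur end of the new S9-C2 bond. What charge does it carry in each member? In the optimised structures, the charge on S9 at the transition state of the methyl member, -0.03 e, is more negative than that at the transition state of the cyanomethyl member, 0.03 e.

Does the charge on S9 at the transition state go along with the barrier here?

In this pair the lower barrier in electronic energy above the separated molecules at ωB97M-V/def2-TZVP//B3LYP-D3(BJ)/def2-SVP in the gas phase goes with the more positive charge on S9 at the transition state.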